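`C[CH:4]=[N+:1]=[N-:3].C[C:2](C)=[CH2:8]>>C[C@@H:4]1[N:1]=[N:3][CH2:8][C:2]1(C)C`

`COC(=O)[CH:4]=[N+:1]=[N-:3].C[C:2](C)=[CH2:8]>>COC(=O)[C@@H:4]1[N:1]=[N:3][CH2:8][C:2]1(C)C`

Taken from left to right as drawn, each of the two reactions is a 1,3-dipolar cycloaddition of a diazo compound to an alkene.

The methyl member carries a methyl group on C4 and the methoxycarbonyl member a methoxycarbonyl group there, and that is the single change between the two reactions. On the left-hand side of each reaction stand two separate molecules: the diazo compound, a chain of C4, N1 and N3 with a positive formal charge on N1 and a negative one on N3, and the alkene, whose double bond joins C2 and C8. On the right-hand side stands one molecule, a five-membered ring of C4, N1, N3, C8 and C2 that carries no formal charges. The right-hand side has two bonds that the left-hand side lacks: C4-C2 and N3-C8 are new bonds. C4-N1 drops to a single bond, and C2-C8 drops to a single bond. No pair of atoms bonded on the left is parted on the right. The changed group sits directly on C4, an atom whose bonds change, on both sides: on the left on the diazo carbon, bonded to N1, and on the right on the ring carbon between N1 and C2.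

Right-hand side less left-hand side, taken between the separate, relaxed molecules of the two sides: that is either member's reaction energy; which member has the lower, that is the more negative, reaction energy is said only for differences above 1.0 kcal/mol; structures are not part of the comparison: reactants and products are those optimised at B3LYP-D3(BJ)/def2-SVP for both levels; only the level changes; the reaction energies stay electronic and in the gas phase.

Taken at B3LYP-D3(BJ)/def2-SVP, the reaction energy is -32.3 kcal/mol in the methyl member's case and -24.2 kcal/mol in the methoxycarbonyl member's; the difference comes to 8.1 kcal/mol, and the lower value belongs to the methyl member.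

For the reaction energy at B3LYP-D3(BJ)/def2-TZVP the calculation returns -28.1 kcal/mol for the methyl member and -18.9 kcal/mol for the methoxycarbonyl member; the methyl member's reaction energy is the lower of the two, by 9.2 kcal/mol.

The difference, the methoxycarbonyl member's reaction energy less the methyl member's, is itself a reaction energy: that of a formal exchange, the methoxycarbonyl member's reaction run forwards and the methyl member's run backwards.

The methyl member's reaction energy shifts by +4.2 kcal/mol between B3LYP-D3(BJ)/def2-SVP and B3LYP-D3(BJ)/def2-TZVP; the methoxycarbonyl member's shifts by +5.3 kcal/mol; the difference between the two changes by 1.1 kcal/mol, from +8.1 kcal/mol to +9.2 kcal/mol.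

The count for this class covers 134 pairs built from 154 reactions: this change of level shifts a reaction energy by 4.3 kcal/mol and the difference within a pair by 0.6 kcal/mol, median sizes; in eight pairs out of ten the difference changes by at most 1.1 kcal/mol; of 94 pairs with a lower member at B3LYP-D3(BJ)/def2-SVP, that member is still the lower at B3LYP-D3(BJ)/def2-TZVP in 82, the other one in none, and the call is too close in 12; this pair was itself counted for the class.

For a pair of the class that was not counted, the difference at B3LYP-D3(BJ)/def2-SVP is kept as the estimate at B3LYP-D3(BJ)/def2-TZVP, with 1.1 kcal/mol either way covering eight cases out of ten; in 82 of the 94 ranked pairs the lower member stays the same; for a single reaction energy the median shift is 4.3 kcal/mol: at least twice a difference's 0.6 kcal/mol; whether either level is right in itself, these counts do not say.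

For this pair the rule is off by 1.1 kcal/mol, a miss within the 1.1 kcal/mol that covers eight pairs in ten; the methyl member stays the lower member, at B3LYP-D3(BJ)/def2-SVP and at B3LYP-D3(BJ)/def2-TZVP.

How often such an estimate holds was counted on some computed cases of the class; for further cases it may hold less often.

B3LYP-D3(BJ)/def2-TZVP puts the reaction energies too high: on the same geometries ωB97M-V/def2-TZVP gives -38.9 kcal/mol for the methyl member and -30.4 kcal/mol for the methoxycarbonyl member.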